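Notes for later, structures first. In the first reactant, `COC(=O)[C:1]#[N+:9][N-:8]C`, C1 carries the methyl ester group and stands in a triple bond to N9, which has the formal plus charge. N9 is joined to N8, which has the formal minus charge and carries a methyl group. So the two reacting ends, C1 and N8, sit on either side of N9, one with the ester and one with the methyl. In the second reactant, `CC(C)(C)[C:3]#[CH:5]`, C3 carries the tert-butyl group, C5 carries a hydrogen, and the two are joined by a triple bond. The whole step as drawn is `COC(=O)[C:1]#[N+:9][N-:8]C.CC(C)(C)[C:3]#[CH:5]>>COC(=O)[c:1]1[n:9][n:8](C)[c:3](C(C)(C)C)[cH:5]1`.

The step drawn here, read from left to right, is a 1,3-dipolar cycloaddition of a nitrile imine to an alkyne.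

Two bonds form, C1-C5 and N8-C3. C1-N9 and C5-C3 are drawn triple on the left and stand in the ring on the right. The product is drawn with a five-membered ring and no formal charges. In that ring the ester sits on C1, next to C5 with its hydrogen, and the tert-butyl group on C3 is next to the methyl-bearing N8. N9 ends up between C1 and N8 with no substituent.

Two conventions for these notes. Unless the sentence names something else, read every energy as electronic energy at B3LYP-D3(BJ)/def2-SVP in the gas phase and every barrier as measured from the complex of the two partners, and by bond order is meant the Wiberg bond order in the IAO basis.

Now the path, from the reactant end. Where on it does the transition state lie? 15% of the stretch of the path in which the bonds change lies before the transition state. And how far have the bond changes come there? Judged by how far the bond changes have come at the transition state, 14% on average (under 40% early, over 60% late), the transition state is early; the per cent of the stretch says where it lies on the way, which is another measure.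

The atoms to look at are C1 and C5, then N8 and C3. The point at 15% of the stretch of the path in which the bonds change has an electronic energy at B3LYP-D3(BJ)/def2-SVP in the gas phase of 8.9 kcal/mol above the complex of the two partners, with 2.22 Å for C1-C5 (bond order 0.24), 2.76 Å for N8-C3 (0.11).

How high is the barrier? The calculation gives a barrier of 8.9 kcal/mol at B3LYP-D3(BJ)/def2-SVP in the gas phase, in electronic energy, above the complex of the two partners, and beside it stands a barrier of 12.0 kcal/mol at ωB97M-V/def2-TZVP//B3LYP-D3(BJ)/def2-SVP in the gas phase, in electronic energy, above the complex of the two partners.

Do C1-C5 and N8-C3 change together, or one after the other? Along the path C1-C5 changes before N8-C3. The path runs in one stage. How far apart are the two along the stretch? C1-C5 reaches half of its change at 32% of the stretch of the path in which the bonds change, and N8-C3 reaches half of its change at 62% of that stretch.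

Back to C1-C5 and N8-C3 at a second point of the stretch. The point at 97% of the stretch of the path in which the bonds change has an electronic energy at B3LYP-D3(BJ)/def2-SVP in the gas phase of 79.8 kcal/mol below the complex of the two partners, with 1.43 Å for C1-C5 (bond order 1.24), 1.52 Å for N8-C3 (1.12). At 97% of that stretch the path is not yet at its end: the energy there lies 24.7 kcal/mol above the minimum at the product end of the path. In the calculation the step has a -104.5 kcal/mol reaction energy at B3LYP-D3(BJ)/def2-SVP in the gas phase, in electronic energy, between the minima at the two ends of the path.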